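What happens in the step `N[C@H:7]1[C:8](=O)[N:4](O)[CH2:1]1>>N[CH:7]=[CH2:1].O=[C:8]=[N:4]O`, and what do two kinds of calculation give for its barrier, set beside its class? C7-C8 and C1-N4 have to break, while C7-C1 and N4-C8, both already present in the reactant as single bonds, each rise to a double bond. Steps of two public data sets, computed anew, with the same pattern of forming, breaking and order-changing bonds between the same elements make up its class.

The reactant `N[C@@H:7]1[CH2:1][N:4](O)[C:8]1=O` is a beta-lactam: a ring of four atoms, running C7, C8, N4, C1 and back to C7. C7 carries an amino group and one hydrogen, and it is the one stereocentre of the molecule. C8 is the carbonyl carbon, with its oxygen doubly bonded outside the ring. N4 is the ring nitrogen, and it carries a hydroxy group, joined through the oxygen. C1 is a methylene carbon with two hydrogens, bonded to N4 and to C7.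

The two bonds that break share no atom: C7-C8 and C1-N4 lie across the ring from each other. The ring is thus cut into two pairs of atoms, C7 with C1 and C8 with N4, and one molecule becomes two. Every hydrogen stays on the atom that bears it in the drawing. At the saddle point the reacting atoms form a ring of four atoms.

The products are `[CH2:1]=[CH:7]N`, an aminoethene, whose new carbon-carbon double bond joins C7, bearing the amino group, to the methylene end C1, and `O=[C:8]=[N:4]O`, a hydroxy isocyanate, in which C8 now bears double bonds to its oxygen and to N4, and N4 keeps its hydroxy group.

The geometries come from B3LYP-D3(BJ)/def2-SVP; the barriers, electronic energies in the gas phase, count from the minimum at the reactant end of the path. Between M06-2X/def2-TZVP and ωB97M-V/def2-TZVP this step's barrier moves by +0.1 kcal/mol: from 48.4 kcal/mol to 48.5 kcal/mol. Over 85 steps of the class, computed alike, that change has a median of +0.6 kcal/mol; its middle eight tenths run from -0.3 kcal/mol to +1.7 kcal/mol: this step lies inside that span. A next step of this class computed alike: its barrier at M06-2X/def2-TZVP plus the class's median, give or take 1.1 kcal/mol, is what to expect at ωB97M-V/def2-TZVP: it held in eight of ten or more of these steps. On this step itself 48.4 kcal/mol with the median added gives 49.0 kcal/mol, 0.5 kcal/mol from the 48.5 kcal/mol at ωB97M-V/def2-TZVP: within that allowance; taken as it is, the barrier at M06-2X/def2-TZVP misses that at ωB97M-V/def2-TZVP by 0.1 kcal/mol; this step is itself among the 85 steps counted.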